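The step as drawn is `c1(C2=NCCNC(=C2)c2ccccc2)[c:3]([O-:6])c(c(cc1)OC)OC.C[CH2:1][Br:8]>>[O:6]([c:3]1c(OC)c(OC)ccc1C1C=C(c2ccccc2)NCCN=1)[CH2:1]C.[Br-:8]`. On the left, O6 carries the formal negative charge and is bonded to the ring carbon C3 of a benzene ring. One ring carbon next to C3 carries a methoxy group, and a second methoxy group stands beside that one. The other ring carbon next to C3 carries a ring that holds two nitrogen atoms; the atom of attachment in that ring is doubly bonded to one of the nitrogens, and a phenyl group sits on the same ring. In the bromoethane, C1 is a methylene carbon bonded to a methyl group and to Br8. The step is an SN2 attack on an alkyl halide by an aryloxide. On the right, O6 is bonded to both C3 and C1, and Br8 stands apart as bromide. One bond must form, O6-C1, and one must break, C1-Br8, in the same step.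

How long are these two bonds in the computed structures? The bromoethane has a C1-Br8 separation of 1.98 Å at the path's start. The optimised saddle point has 2.10 Å for O6-C1 and 2.44 Å for C1-Br8 in the transition state. In the product, the new bond comes to an O6-C1 distance of 1.43 Å at the path's end.

How far has each bond changed at the transition state? Here Wiberg bond orders and charges are those of GFN2-xTB. The calculation assigns a bond order of 0.29 for O6-C1 at the transition state and a bond order of 0.52 for C1-Br8. The bond between O6 and the benzene ring is drawn single on both sides, and the same structure carries a bond order of 1.31 for C3-O6.

Which partner gives electrons? The substrate has given up charge at the transition state, and the bromoethane has taken up charge at the saddle point.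

How high is the barrier? Geometries and energies were taken from OrbMol v2, which is a neural network potential. For the energy of this step, values are gas-phase free energy (1 atm, 298 K, Grimme's treatment of low modes), counted from the two partners' complex, if nothing else is said. The calculation finds a 13.4 kcal/mol barrier. One starting conformer stands behind the barrier. The potential approximates ωB97M-V in def2-TZVPD.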